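The forecaster thought of charge at once on seeing the structures. They are these: `C([C@@]1(OC)[C@H](c2c(cccc2)C1)Oc1ccccc1C)[N:8](C)CCC[CH2:3][Br:7]>>c1(c(C)cccc1)O[C@H]1c2c(cccc2)C[C@@]1(OC)C[N+:8]1(C)[CH2:3]CCC1.[Br-:7]`. Read left to right, the step is a cyclisation in which an amine drives out bromide from its own chain. In the reactant N8 carries a methyl group, a methylene that ties it to the ring system, and a chain of four carbons whose terminal carbon C3 bears Br7. The new bond is N8-C3, and C3-Br7 breaks. The product holds a new five-membered ring around a positively charged nitrogen, beside a bromide ion.

The forecaster reasoned that a neutral molecule would have to come apart into a cation and a bromide ion, and it judged that to be the main cost. It thought the bromide would stay close to the ammonium centre, which would offset only part of that cost. Several other things should ease the step. The tether should cost only a few frozen chain rotors. The forecaster judged this ring size to be among the fastest to close. It thought a good leaving group, an unhindered primary carbon and a strong nitrogen nucleophile would all help. The forecaster concluded that these helps would set off part of the charge cost, and it guessed a figure for the barrier from there.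

On the geometry, the forecaster reasoned that the bonds would need much reorganising before the ion pair gained any relief. It expected the carbon-bromine bond to be clearly stretched at the saddle point. It expected the forming nitrogen-carbon bond to be fairly short there.

Both energies and geometries come from OrbMol v2 (a neural network potential). Here, the scale is gas-phase free energy (298 K, 1 atm, low modes treated after Grimme), from the starting minimum, unless said otherwise. This step has a barrier of 25.4 kcal/mol. The blind guess of 22.0 kcal/mol for the barrier came out 3.4 kcal/mol too low. For the step as a whole, next comes a 0.9 kcal/mol reaction energy, between the path's two minima, the products lying together as an ion pair. One initial conformer lies behind the barrier.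

Now the saddle point itself. Throughout, GFN2-xTB provided the Wiberg bond orders. The transition state carries a bond order of 0.36 for N8-C3 at the saddle point and a bond order of 0.52 for C3-Br7. The reactant has C3-Br7 of length 1.95 Å in the path's first minimum, and the saddle point has C3-Br7 of length 2.53 Å at the saddle point. The guess of 2.60 Å for C3-Br7 ended up 0.07 Å too long. The product has N8-C3 of length 1.51 Å at the end of the path, and the saddle point has N8-C3 measuring 2.00 Å at the transition state. The guess of 2.05 Å for N8-C3 ended up 0.05 Å too long. The potential approximates ωB97M-V in def2-TZVPD. The reaction energy is uphill only because nothing solvates the ions in the gas phase: in a polar solvent such a ring closure runs downhill, to the ammonium salt.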